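Start with the azide, `CS(=O)(=O)[N:5]=[N+:2]=[N-:1]`. Its sulfur carries a methyl group and two oxygens, and that sulfonyl group sits directly on N5. N2 stands in the middle of the nitrogen chain, and N1 at the far end carries nothing at all. Now the alkyne, `Fc1ccc([C:8]#[CH:9])cc1`. C8 and C9 are the two ends of the triple bond: C8 carries the fluorophenyl ring with its fluorine para to the alkyne, and C9 carries a hydrogen. So each molecule brings one end with a substituent and one end without.

That gives a fork, because either end of the azide can meet either end of the alkyne. One way is the substituted carbon at substituted nitrogen path, `CS(=O)(=O)[N:5]=[N+:2]=[N-:1].Fc1ccc([C:8]#[CH:9])cc1>>CS(=O)(=O)[n:5]1[n:2][n:1][cH:9][c:8]1-c1ccc(F)cc1`. There N5-C8 forms and N1-C9 forms, and the carbon bearing the fluorophenyl ring ends up bonded to the nitrogen bearing the sulfonyl group. The other way is the substituted carbon at terminal nitrogen path, `CS(=O)(=O)[N:5]=[N+:2]=[N-:1].Fc1ccc([C:8]#[CH:9])cc1>>CS(=O)(=O)[n:5]1[n:2][n:1][c:8](-c2ccc(F)cc2)[cH:9]1`. There N5-C9 forms and N1-C8 forms, and the carbon bearing the hydrogen ends up beside the sulfonyl nitrogen. Two bonds form on each path. Both products, `CS(=O)(=O)n1nncc1-c1ccc(F)cc1` and `CS(=O)(=O)n1cc(-c2ccc(F)cc2)nn1`, are five-membered rings holding three nitrogens in a row and two carbons.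

What can be said before any calculation? The forecaster reasoned that the sulfonyl group would pull electrons away from N5 and lower the empty orbital of the azide. The main orbital contact should then run from the filled orbital of the alkyne to that empty orbital. The forecaster mistakenly expected that the empty orbital would be concentrated on N5 and that the azide's filled orbital would sit on N1; in an azide the empty orbital is larger on the terminal nitrogen and the filled one on the substituted nitrogen. The filled orbital of the alkyne should lean toward C9, because the aryl ring would spread density away from C8. On that mistaken picture of the azide, matching the large ends would pair N5 with C9 and N1 with C8. The forecaster argued that the other pairing would force the sulfonyl group and the fluorophenyl ring toward each other across the forming N5-C8 bond. It reasoned that the path forming N5-C9 would put the sulfonyl group beside the hydrogen on C9 and the ring beside the bare terminal nitrogen. The forecaster expected that the path forming N1-C8 and N5-C9 would have the lower barrier.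

What follows is electronic energy at ωB97M-V/def2-TZVP on geometries from B3LYP-D3(BJ)/def2-SVP in the gas phase wherever nothing else is named, with each barrier counted from the separated molecules. The blind forecast that the substituted carbon at terminal nitrogen path would have the lower barrier does not hold: the barrier in electronic energy above the separated molecules at ωB97M-V/def2-TZVP//B3LYP-D3(BJ)/def2-SVP in the gas phase on the substituted carbon at substituted nitrogen path, 20.3 kcal/mol, and that on the substituted carbon at terminal nitrogen path, 21.0 kcal/mol, are about the same.

How far have the new bonds come at the top of each path? The bond orders are of Wiberg's kind, in the IAO basis and the charges are IAO charges, at B3LYP-D3(BJ)/def2-SVP. N1-C9 at the transition state of the substituted carbon at substituted nitrogen path, 2.03 Å, is shorter than N5-C8, 2.32 Å. N1-C8 at the transition state of the substituted carbon at terminal nitrogen path, 2.24 Å, is longer than N5-C9, 2.16 Å, and N5-C9 and N1-C8 are about equally far along at the transition state of the substituted carbon at terminal nitrogen path. Seen along the whole of each path, the transition state is early in both paths.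

Now I put the two barriers side by side: the barrier in electronic energy above the separated molecules at ωB97M-V/def2-TZVP//B3LYP-D3(BJ)/def2-SVP in the gas phase of the substituted carbon at terminal nitrogen path and that of the substituted carbon at substituted nitrogen path lie 0.7 kcal/mol apart, which counts as about the same. The substituted carbon at substituted nitrogen path and the substituted carbon at terminal nitrogen path lie too close to name a winner.

What do the charges look like at these two saddle points? For N5, the charge on N5 at the transition state of the substituted carbon at terminal nitrogen path, -0.45 e, is more positive than that at the transition state of the substituted carbon at substituted nitrogen path, -0.49 e. For N1, the charge on N1 at the transition state of the substituted carbon at substituted nitrogen path, -0.11 e, and that at the transition state of the substituted carbon at terminal nitrogen path, -0.11 e, are about the same. The alkyne carbons are worth a look as well, and the structure shows a charge of 0.02 e on C8 at the transition state of the substituted carbon at substituted nitrogen path and a charge of -0.20 e on C9. The matching structure on the other path shows a charge of -0.05 e on C8 at the transition state of the substituted carbon at terminal nitrogen path and a charge of -0.17 e on C9.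

How do the finished rings compare? The calculation has it that the reaction energy in electronic energy between the separate, relaxed molecules of the two sides at ωB97M-V/def2-TZVP//B3LYP-D3(BJ)/def2-SVP in the gas phase on the substituted carbon at substituted nitrogen path, -63.5 kcal/mol, is higher than that on the substituted carbon at terminal nitrogen path, -66.5 kcal/mol.

A second pair of barriers belongs beside the first: the barrier in electronic energy above the separated molecules at B3LYP-D3(BJ)/def2-SVP in the gas phase on the substituted carbon at substituted nitrogen path, 12.3 kcal/mol, is lower than that on the substituted carbon at terminal nitrogen path, 14.9 kcal/mol.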